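Take the structure you brought: `O=C(c1ccc2o[c:6]([CH2:7][N:8]([C:2](=[O:3])[CH2:5]N3C(=O)CNC3=O)[CH3:4])[cH:1]c2c1)N1CCC(N2C(=O)OCc3ccccc32)CC1`. You asked what it costs to turn one amide bond in it, and the walk to that bond starts at the far end. There, a benzene ring is fused to a six-membered ring that holds a carbonyl, an oxygen and a methylene. The nitrogen of that ring sits on a piperidine, and the piperidine nitrogen carries a carbonyl attached to the benzene ring of a benzofuran. On the furan ring, C6 stands beside C1 and bears the methylene C7, which leads to N8. N8 also bears the methyl C4 and the carbonyl carbon C2. C2 holds O3 and the methylene C5, and C5 runs on to a five-membered hydantoin ring. The moving part is C2-N8.

The step is a turn around the carbon-nitrogen bond of a tertiary amide. Everything below follows that one axis. The source of the energies and structures is a neural network potential, OrbMol v2.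

The forecaster saw a note on the starting form, the drawing and the kind of step, and no number. It reasoned that turning the bond would break the overlap of the nitrogen lone pair with the carbonyl, with N8 puckering and the axis stretching toward a single bond at the transition state. It thought the gas phase, offering no polar surroundings to support the charge separation of the starting form, would keep the barrier modest for an amide. It weighed the electron-withdrawing ring nitrogen on C5, which should raise the barrier a little, against crowding between the groups on N8 and the C5 arm, which should lower it a little, and let the two roughly cancel. It assumed the cheaper saddle point, with the lone pair turned favourably. It then saw the two forms as differing only in which group on N8 faces the oxygen and which faces the arm. It judged that moving the larger group beside the arm would cost a little, though folding of the distant groups could recover some contacts, and it placed the end slightly above the start.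

Values are gas-phase electronic energy, counted from the starting form. The computation finds a saddle point 16.4 kcal/mol above the start and 17.5 kcal/mol for the reverse step. The path was traced from a single initial conformer. Counted from the start, the final form is 1.1 kcal/mol lower.

Now set the forecast beside those energies. On the barrier the forecaster offered 17.0 kcal/mol, which is 0.6 kcal/mol too high. The guess for the end minus the start, 0.5 kcal/mol, ended up 1.6 kcal/mol too high. OrbMol v2 aims to copy ωB97M-V in def2-TZVPD.

Next comes the geometry. The side of O3 is held by C7 at the start and by C4 at the end. At the start C2-N8 is 1.36 Å, at the saddle point 1.43 Å, at the end 1.36 Å. On the axis at the saddle point the forecaster gave 1.46 Å, which is 0.03 Å too long. At the saddle point the torsion angle O3-C2-N8-C4 comes to 67°; it is about 170° at the start and about -5° at the end. The torsion O3-C2-N8-C7 is about 10° at the start, -62° in the transition structure and about -175° at the end. At the transition state both groups on N8 lean toward O3, one on each face of the carbonyl plane. The total of the bond angles around N8 moves from 357° through about 335° at the transition state to 359°. C2-C5 measures 1.52 Å at the transition state, against 1.53 Å at the start and 1.54 Å at the end. The torsion C4-N8-C7-C6 is about -75° at the start, -47° in the transition state and about -85° at the end; the group joined through N8-C7 turns as well. The torsion N8-C7-C6-C1 moves from about -85° through -89° at the saddle to about -20°; a turn about C7-C6 comes with the motion. Only one of the two paths over the top was calculated.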